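`C1CCC(C[S@@H+:8][SiH2-:1])C1>>C1CCC(C[S:8][SiH3:1])C1`

`COc1ccc(C[S@@H+:8][SiH2-:1])cc1>>COc1ccc(C[S:8][SiH3:1])cc1`

The two reactions drawn here belong to one class: read from left to right, each is a shift of a hydrogen from sulfur to silicon in the Lewis adduct of a silylene with a single thiol molecule, the second half of the insertion into the S-H bond, computed in the gas phase.

Same in both: the reacting core. In each reactant the sulfur S8 has three bonds and a formal plus charge, with one bond to the silicon Si1, one to the hydrogen H8 and one to a methylene carbon. Si1 has two further hydrogens and a formal minus charge. Both the cyclopentyl member and the 4-methoxyphenyl member do the same thing as drawn: the Si1-H8 bond forms and the S8-H8 bond breaks. S8 and Si1 stay joined in the drawing, and the methylene carbon stays on S8.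

What differs is the one group on that methylene carbon. In the cyclopentyl member it is a saturated carbon ring, attached through one ring carbon. That ring has five atoms. In the 4-methoxyphenyl member it is a benzene ring with a methoxy group on the ring carbon opposite the attachment point. The changed group stands further off than any atom next to a reacting atom: S8 bears the methylene carbon, and the methylene carbon bears the group.

Each product is a neutral silyl sulfide with no formal charges. S8 has two bonds, to Si1 and the methylene carbon, and Si1 has three hydrogens, the former H8 among them.

Both kinds of energy rest on the geometries computed at B3LYP-D3(BJ)/def2-SVP, and the harmonic frequencies are computed there too; gaps of 1.0 kcal/mol or less are left uncalled; the barriers are given at B3LYP-D3(BJ)/def2-SVP, in the gas phase, all of them; the two barriers have the same kind of zero: the reactant at its lowest located minimum; for the free energies every molecule counts as an ideal gas at 1 atm and 298.15 K.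

In electronic energy one finds a barrier of 16.4 kcal/mol for the cyclopentyl member and of 16.1 kcal/mol for the 4-methoxyphenyl member; with 0.3 kcal/mol between the two, the barriers are too close to call.

For the cyclopentyl member the barrier in free energy is 12.8 kcal/mol, for the 4-methoxyphenyl member it is 14.1 kcal/mol: the cyclopentyl member has the lower barrier, by 1.3 kcal/mol.

Going from electronic energy to free energy, the barrier of the cyclopentyl member moves by -3.6 kcal/mol, that of the 4-methoxyphenyl member by -2.0 kcal/mol; the gap between the two, counted as the 4-methoxyphenyl member's barrier less the cyclopentyl member's, changes from -0.3 kcal/mol to +1.3 kcal/mol, by 1.6 kcal/mol.

Across 123 counted pairs of 117 reactions in this class, a gap moves by 0.4 kcal/mol in the median where a barrier moves by 2.3 kcal/mol (sizes alone), and by 0.9 kcal/mol or less in eight pairs of ten; the order that is called in electronic energy, in 50 pairs, stands in free energy in 41, is turned round in none and is too close to call in 9; the class's count takes in this pair too.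

When a further pair of the class is taken up, the gap in electronic energy stands for the gap in free energy, give or take 0.9 kcal/mol in eight cases of ten; a barrier by itself moves by 2.3 kcal/mol in the median, at least twice as far as a gap (0.4 kcal/mol); these numbers leave aside how near the harmonic treatment comes to the truth.

The gap of this pair moves by 1.6 kcal/mol, which lies beyond the 0.9 kcal/mol that covers eight cases of ten; and an order that cannot be called in electronic energy is called in free energy: the lower barrier is the cyclopentyl member's.

How often such an estimate holds was counted on some computed cases of the class; for further cases it may hold less often.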